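`c1(-c2[nH]c3[c:3]([n:5]2)[c:1](ccn3)[C:2](=[O:7])[NH:4][c:6]2c(ccnc2)C)ccc(OC)cc1`

Beside the carbonyl carbon C2 sits C1 of a fused pyridine and imidazole bicycle, and on N4 sit H4 and C6 of a methylpyridine ring. Here is the molecule: `c1(-c2[nH]c3[c:3]([n:5]2)[c:1](ccn3)[C:2](=[O:7])[NH:4][c:6]2c(ccnc2)C)ccc(OC)cc1` The bond that turns is C2-N4. No bond forms or breaks: this is a turn around the bond from carbon to nitrogen of an N-aryl amide. C3, bonded to C1, carries N5 of the imidazole ring. Both geometries and energies come from the neural network potential OrbMol v2.

The forecaster saw a secondary amide with C6 on the O7 side and H4 pointing towards C1, where it could reach N5 and close a hydrogen-bonded ring that held the amide flat against the bicycle. Turning about C2-N4, the forecaster reasoned, broke both that hydrogen bond and the overlap between the nitrogen lone pair and the carbonyl. The ring on N4 competed for the lone pair, but its ortho methyl twisted that ring and weakened the competition, while the electron-poor pyridine still drew some density. At the end, the forecaster pictured H4 beside O7 and the methylpyridyl ring pushed against the fused rings, with the amide forced out of the bicycle plane. At the saddle, C2-N4 was taken to lose its partial double-bond character and stretch almost to a single bond.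

Now turn to the calculation. The potential imitates ωB97M-V with def2-TZVPD. What sits beside O7? The side of O7 is held by C6 in the first minimum and by H4 in the second minimum. How far does the axis stretch? At the saddle point C2-N4 comes to 1.44 Å; it is 1.36 Å in the first minimum and 1.37 Å in the second minimum. The torsion O7-C2-N4-C6 passes from about 0° in the first minimum to -120° in the transition state and to about -165° in the second minimum. At the saddle point C6 and H4 straddle the carbonyl plane and lean away from O7. The total of the bond angles around N4 is 360° in the first minimum, about 335° at the saddle and 359° in the second minimum. C2-O7 is 1.22 Å in the first minimum, 1.20 Å at the saddle and 1.22 Å in the second minimum. What becomes of the contact with N5? H4···N5 passes from 2.0 Å through 2.4 Å at the transition state to 4.0 Å. Does the rest stay put? The group joined through C1-C2 turns as well, and N4-C6 turns as well on the way. The departure from flat about C1-C2 runs from about 0° in the first minimum to about 25° in the transition structure and to about 45° in the second minimum.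

What does the turn cost you? The zero is the first minimum, in gas-phase electronic energy. The path makes a climb of 17.8 kcal/mol to the saddle point. The path began from a single starting conformer. And the end? Counted from the start, the final form is 5.4 kcal/mol higher. From there you face a barrier of 12.4 kcal/mol for the way back. Only one of the two ways over the top was followed. How did the forecast fare? For the barrier the guess came to 19.0 kcal/mol, 1.2 kcal/mol too high. The forecast of 8.0 kcal/mol for the end minus the start turned out 2.6 kcal/mol too high. The guess for the axis at the transition state, 1.43 Å, ended up 0.01 Å too short.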